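`[H]/N=[CH:1]\[C:2](O)=[CH:5]/[N:3](C)O`

The bonds to be made and broken, N3-C1, C2-C1 and N3-C5, are those of the reaction `[H]/N=[CH:1]\[C:2](O)=[CH:5]/[N:3](C)O>>[H]/N=[CH:1]\[N:3](C)O.O[C:2]#[CH:5]`. Sorted by what happens to the bonds, this step stands with steps that start from one molecule, from a public data set, recomputed at one level, in which likewise a carbon-nitrogen bond forms, a carbon-carbon bond breaks, a carbon-nitrogen bond breaks and a carbon-carbon double bond becomes a triple bond. For the class it counts which bonds change and which of them share an atom, nothing else in the molecule; no member has more than 10 non-hydrogen atoms. The reactant is one open chain, with no ring as drawn. At one end stands an imine: C1 carries one hydrogen and is double-bonded to a nitrogen that bears a hydrogen of its own. C1 is joined by a single bond to C2, which carries a hydroxy group and is double-bonded to C5. C5 carries one hydrogen and is joined by a single bond to N3, and N3 bears a methyl group and a hydroxy group. The four atoms C1, C2, C5 and N3 run in that sequence along the chain, with N3 and C1 at its two ends and no bond between them. In the step N3-C1 forms, C2-C1 breaks, N3-C5 breaks, and C2-C5 rises to a triple bond. At the saddle point the reacting atoms N3, C1, C2 and C5 form a ring of four atoms. One molecule gives two: N3 and C1 stand in one product, C2 and C5 in the other. The first of these is a formamidine, in which C1 bears N3 in place of C2. The second is ethynol, with a hydroxy group on C2 and a hydrogen on C5. B3LYP-D3(BJ)/def2-SVP for energies, geometries and harmonic frequencies alike, an ideal gas at 298.15 K and 1 atm; in this class one molecule passes through the saddle point, and barriers count from the minimum at the reactant end of the path. The Gibbs free energy of activation is the electronic barrier plus the changes in zero-point energy and thermal enthalpy, plus the entropy term, which is minus the temperature times the change in entropy. -1.6 kcal/mol: that is the correction of this step, whose barrier is 84.9 kcal/mol in electronic energy and 83.3 kcal/mol in free energy. Counted over 50 of the class's steps, the correction has a median of -2.6 kcal/mol; the middle four fifths reach from -4.0 kcal/mol to -1.3 kcal/mol; the step told here lies inside that range. With 2.6 kcal/mol taken off, the electronic barrier met the barrier in free energy within 1.4 kcal/mol in at least four of five counted steps; the same serves for a further step of the class. What the median correction gives here, 82.3 kcal/mol, misses the computed 83.3 kcal/mol by 1.0 kcal/mol: inside the margin.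

How often such an estimate holds was counted on some computed cases of the class; for further cases it may hold less often.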